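A: Start from `C[O:1][N:3](C)[N:6]=[C:5]=O`. N3 bears a methyl group, the methoxy oxygen O1 and N6. N6 is the nitrogen end of the isocyanate group, and C5 is its central carbon, joined to a terminal oxygen as well.

B: And the product, `C[O:1][C:5](=O)/[N:6]=[N:3]/C`?

A: There O1 sits on C5, so the methoxy group has moved from nitrogen to carbon. O1-C5 forms and N3-O1 breaks. N3-N6 rises to a double bond, and N6-C5 drops to a single bond. The carbonyl oxygen on C5 stays where it is, and what results is a methyl ester attached to N6.

B: O1, N3, N6 and C5 follow one another in the chain. What does that mean for the saddle point?

A: At the saddle point the reacting atoms form a ring of four atoms: O1, N3, N6 and C5.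

B: How high is the climb through such a ring? And how does the answer depend on the level that is asked?

A: The convention comes before any energy: barriers are counted from the minimum at the reactant end of the path; unless something else is named they are given in electronic energy, in the gas phase, at B3LYP-D3(BJ)/def2-SVP.

B: So that is the level at which the saddle point and the minima on both sides were optimised. The other levels are single points on those geometries?

A: Yes. For the geometry's own level, the calculation finds a barrier of 29.9 kcal/mol in electronic energy above the minimum at the reactant end of the path at B3LYP-D3(BJ)/def2-SVP in the gas phase. The step as a whole comes with a -33.0 kcal/mol reaction energy in electronic energy between the minima at the two ends of the path at B3LYP-D3(BJ)/def2-SVP in the gas phase.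

B: Which name comes next, and what is the barrier there?

A: Next, the computed value is a barrier of 30.2 kcal/mol in electronic energy above the minimum at the reactant end of the path at B3LYP/def2-SVP//B3LYP-D3(BJ)/def2-SVP in the gas phase. As for the shift, set against B3LYP-D3(BJ)/def2-SVP, B3LYP/def2-SVP//B3LYP-D3(BJ)/def2-SVP moves the barrier, counted from the minimum at the reactant end of the path, by 0.3 kcal/mol, which counts as about the same, both in electronic energy in the gas phase.

B: And the reaction energy there?

A: It is a -33.6 kcal/mol reaction energy in electronic energy between the minima at the two ends of the path at B3LYP/def2-SVP//B3LYP-D3(BJ)/def2-SVP in the gas phase.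

B: The third name differs in both its parts. What does it say about the same ring?

A: Here the methoxy shift has a barrier of 36.2 kcal/mol in electronic energy above the minimum at the reactant end of the path at M06-2X/def2-TZVP//B3LYP-D3(BJ)/def2-SVP in the gas phase. Between the ends of the path lies a -35.9 kcal/mol reaction energy in electronic energy between the minima at the two ends of the path at M06-2X/def2-TZVP//B3LYP-D3(BJ)/def2-SVP in the gas phase.

B: And the shift of the barrier against the geometry's own level?

A: On that point, set against B3LYP-D3(BJ)/def2-SVP, M06-2X/def2-TZVP//B3LYP-D3(BJ)/def2-SVP raises the barrier, counted from the minimum at the reactant end of the path, by 6.3 kcal/mol, both in electronic energy in the gas phase.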